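What the forecaster could see: the structures, the bonds that change, the level and the medium. What it could not see: any number from the calculation.

The step as drawn is `FC(F)[C:2]#[N+:1][S-:3].CC(=O)O[CH:6]=[C:4](C)C>>CC(=O)O[C@H:6]1[C:2](C(F)F)=[N:1][S:3][C:4]1(C)C`. The step drawn here, read from left to right, is a 1,3-dipolar cycloaddition of a nitrile sulfide to an alkene. For these notes, partner A is `FC(F)[C:2]#[N+:1][S-:3]`, which bears N1, C2 and S3, and partner B is `CC(=O)O[CH:6]=[C:4](C)C`, which bears C4 and C6.

Reading the drawing before anything else: in partner A, C2 carries the difluoromethyl group and is triply bonded to N1, and N1 is bonded to S3. The formal charges are plus on N1 and minus on S3. In partner B, C6 carries the acetoxy group and a hydrogen and is double-bonded to C4, and C4 carries two methyl groups. The new bonds are C2-C6 and S3-C4. The product is a five-membered ring. In it, C2 and N1 are joined by a double bond and C6 and C4 by a single bond.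

Now the forecast, from the structures alone. The forecaster thought partner A fragile and high in energy. The forecaster reasoned that the difluoromethyl group would lower the empty orbital of partner A, and that the acetoxy group would raise the filled orbital of partner B. It inferred that the main interaction would run from the filled orbital of the alkene into the empty orbital of the dipole. The forecaster mistook S3 for the electrophilic end of the dipole, which in a nitrile sulfide is the carbon, and expected C4 to act as the nucleophilic end of the alkene. On that view of the dipole, the pairing should draw S3 toward C4. The two methyl groups on C4 should hold the sulfur farther off, and a sulfur-carbon bond should be intrinsically longer than a carbon-carbon bond. The forecaster pictured both separations short of full bonding, with the ring only loosely formed. It reasoned that the reactivity of the dipole and the match of the partners would help the barrier, and that the methyl groups on C4 and the lost conjugation of the acetoxy group would partly offset that help. The forecaster concluded that the transition state would be early.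

Now the calculation. The saddle point has a single imaginary frequency of 366i cm-1, and the path runs in one stage. Of the two ring closures, take the carbon end: the optimised structure has C2-C6 measuring 2.21 Å at the transition state, against C2-C6 measuring 1.52 Å at the product end of the path. The blind forecast of 2.30 Å for C2-C6 at the transition state was 0.09 Å too long, which counts as a hit.

Then the sulfur end, with S3-C4 measuring 2.85 Å, against S3-C4 measuring 1.88 Å at the product end of the path. The blind forecast of 2.45 Å for S3-C4 at the transition state was 0.40 Å too short.

Lengths alone leave open how much bonding is there, and the next thing to read is bond orders. Bond orders are Wiberg bond orders in the IAO basis and charges are IAO charges, at B3LYP-D3(BJ)/def2-SVP. The two new contacts come with a C2-C6 bond order of 0.30 at the transition state and an S3-C4 bond order of 0.22. The two bonds of the old frame stand beside them, with a C2-N1 bond order of 2.15 and a C6-C4 bond order of 1.54. C2-C6 has covered 31% of the way to its product bond order, and S3-C4 has covered 24% of the way to its product bond order. On average the two forming bonds stand at 28% of their change in bond order. The blind forecast that the transition state would be early holds: the saddle point is early.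

Energies from here on. Barriers are counted from the separated molecules; unless something else is named they are given in electronic energy, in the gas phase, at ωB97M-V/def2-TZVP//B3LYP-D3(BJ)/def2-SVP. What does it cost to bend the two molecules into their saddle-point shapes? The electronic distortion energy of partner B at B3LYP-D3(BJ)/def2-SVP in the gas phase, 9.2 kcal/mol, is smaller than that of partner A, 15.2 kcal/mol. On the other side of the ledger stands an electronic interaction energy of -21.4 kcal/mol between the two distorted partners at the transition state at B3LYP-D3(BJ)/def2-SVP in the gas phase.

The frontier levels are worth a note too: the gap from the HOMO of partner B to the LUMO of partner A at B3LYP-D3(BJ)/def2-SVP, 4.8 eV, is smaller than the gap from the HOMO of partner A to the LUMO of partner B at B3LYP-D3(BJ)/def2-SVP, 6.4 eV. As for charge flow, partner B has given up 0.05 e of charge at the transition state, and partner A has taken up 0.05 e of charge at the transition state.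

For the whole step, from the two molecules to the ring, the calculation has a -58.9 kcal/mol reaction energy in electronic energy between the separate, relaxed molecules of the two sides at ωB97M-V/def2-TZVP//B3LYP-D3(BJ)/def2-SVP in the gas phase.

Last, the height of the climb, with two values to write down. One is a barrier of 2.9 kcal/mol in electronic energy above the separated molecules at B3LYP-D3(BJ)/def2-SVP in the gas phase. The other is a barrier of 8.7 kcal/mol in electronic energy above the separated molecules at ωB97M-V/def2-TZVP//B3LYP-D3(BJ)/def2-SVP in the gas phase. The blind forecast of 12.0 kcal/mol for the barrier in electronic energy above the separated molecules at ωB97M-V/def2-TZVP//B3LYP-D3(BJ)/def2-SVP in the gas phase was 3.3 kcal/mol too high.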